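Start with the drawing: `C1C[C:9](=[O+:2][O-:8])C1.N#CCC[SH:1]>>N#CCC[S:1][C:9]1([O:2][OH:8])CCC1`. One molecule is a four-membered carbon ring. Its ring carbon C9 carries O2, and O2 carries O8; O2 bears a formal positive charge and O8 a formal negative one. In the other molecule, S1 carries H1 and a two-carbon chain with a cyano group at its other end. The step drawn here, read from left to right, is an addition of the S-H bond of a single thiol molecule across a carbonyl oxide, computed in the gas phase. Partner A is `[O-:8][O+:2]=[C:9]1CCC1`, which bears O2, O8 and C9, and partner B is `N#CCC[SH:1]`, which bears S1 and H1.

Two bonds must form, C9-S1 and O8-H1, and one must break, S1-H1. C9-O2 drops to a single bond. H1 has to travel from S1 to O8. That leaves plenty to ask. How long are these bonds at the saddle point? Do the two bonds to H1 change in step, or does one run ahead? Does partner B pass electrons to partner A? And what does the whole thing cost?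

The optimised transition state has lengths of 2.69 Å for C9-S1 and 1.56 Å for O8-H1 and 1.46 Å for S1-H1 at the transition state. For scale, the calculation has S1-H1 at 1.37 Å at the reactant end of the path and O8-H1 at 0.98 Å at the product end of the path.

How far has each bond come? The charges are IAO charges and the bond orders are of Wiberg's kind, in the IAO basis, at B3LYP-D3(BJ)/def2-SVP. On average the three forming and breaking bonds stand at 20% of their change in bond order at the transition state, and the transition state is early. Around the hydrogen, O8-H1 and S1-H1 are about equally far along at the transition state, and along the path O8-H1 and S1-H1 change together. Along the path the bonds change in one stage. And the carbon-oxygen bond on C9? The saddle point shows a C9-O2 bond order of 1.42 at the transition state.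

What moves across the saddle point? The calculation has a single imaginary frequency of 283i cm-1, and O8-H1 makes up 69% of the stretching of the three forming and breaking bonds in the imaginary mode.

Now the electrons. The two partners carry a net charge of 0.00 e on partner A at the transition state and a net charge of 0.00 e on partner B at the transition state.

Energies come next. What follows is free energy (harmonic, 1 atm) at ωB97M-V/def2-TZVP on geometries from B3LYP-D3(BJ)/def2-SVP in the gas phase, with each barrier counted from the complex of the two partners, wherever nothing else is named. What does it cost to bend each partner into shape? In the calculation, the electronic distortion energy of partner B at B3LYP-D3(BJ)/def2-SVP in the gas phase, 4.5 kcal/mol, is smaller than that of partner A, 6.8 kcal/mol. Once bent, the two partners show an electronic interaction energy of -24.1 kcal/mol between the two distorted partners at the transition state at B3LYP-D3(BJ)/def2-SVP in the gas phase.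

How high is the climb? The computed step has a barrier of 4.5 kcal/mol in free energy (harmonic, 1 atm) above the complex of the two partners at ωB97M-V/def2-TZVP//B3LYP-D3(BJ)/def2-SVP in the gas phase.

Where does the step end? The calculation gives a reaction energy that comes to -33.7 kcal/mol in free energy (harmonic, 1 atm) between the minima at the two ends of the path at ωB97M-V/def2-TZVP//B3LYP-D3(BJ)/def2-SVP in the gas phase.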